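`N[NH:2][C:8](=[O:6])[CH:7]1N=[CH:4]1`

A: Start with the bonds. C4-N2 forms. C4-C7 breaks and N2-C8 breaks. That takes `NNC(=O)C1C=N1` to `NN/C=N/C=C=O`; with labels the step is `N[NH:2][C:8](=[O:6])[CH:7]1N=[CH:4]1>>N[NH:2]/[CH:4]=N/[CH:7]=[C:8]=[O:6]`.

B: Let me read that off the drawing. In the reactant C7 and C4 sit in a three-membered ring with the unlabelled ring nitrogen, and C7 carries the carbonyl carbon C8, which holds O6 and N2. N2 bears the terminal amino group.

A: Yes. N2 leaves C8 and ends up on C4. The small ring opens at C4-C7, while the ring nitrogen stays bonded to both carbons and becomes the link of the open chain.

B: And C8-C7, drawn single in the reactant?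

A: C8-C7 rises to a double bond, so C7, C8 and O6 finish as a cumulated end of the chain.

B: What does the saddle point look like?

A: Four of the five labelled atoms form a ring there, and one bond that changes only in its computed order, C8-O6, lies outside it. The geometries of the saddle point and of the minima on both sides were optimised at B3LYP-D3(BJ)/def2-SVP; every other level is a single point on those geometries.

B: Then two questions are open. How high is the barrier of this step, and how does the number differ from level to level?

A: One convention before any energy: unless something else is named, an energy here is an electronic energy at B3LYP-D3(BJ)/def2-SVP in the gas phase, and a barrier is counted from the minimum at the reactant end of the path.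

B: Fine. The barriers, then.

A: In the calculation, on the geometries optimised at B3LYP-D3(BJ)/def2-SVP, the saddle point's and those of the minima on both sides, the barrier in electronic energy above the minimum at the reactant end of the path in the gas phase comes to 50.6 kcal/mol at B3LYP-D3(BJ)/def2-SVP, 51.3 kcal/mol at B3LYP/def2-SVP and 51.6 kcal/mol at ωB97M-V/def2-TZVP.

B: Now the energy of the whole step.

A: The geometry's own level yields a reaction energy in electronic energy between the minima at the two ends of the path at B3LYP-D3(BJ)/def2-SVP in the gas phase that comes to -10.1 kcal/mol. With the dispersion term left out, the computed result is a reaction energy in electronic energy between the minima at the two ends of the path at B3LYP/def2-SVP//B3LYP-D3(BJ)/def2-SVP in the gas phase that comes to -10.7 kcal/mol. The remaining level has a reaction energy in electronic energy between the minima at the two ends of the path at ωB97M-V/def2-TZVP//B3LYP-D3(BJ)/def2-SVP in the gas phase that comes to -5.0 kcal/mol.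

B: What does the dispersion term do to the barrier?

A: Here, at B3LYP-D3(BJ)/def2-SVP, in electronic energy, the D3(BJ) dispersion term moves the barrier, counted from the minimum at the reactant end of the path, by 0.7 kcal/mol, which counts as about the same.

B: And the shift for the remaining level against the geometry's own?

A: For this saddle point, set against B3LYP-D3(BJ)/def2-SVP, ωB97M-V/def2-TZVP//B3LYP-D3(BJ)/def2-SVP moves the barrier, counted from the minimum at the reactant end of the path, by 1.0 kcal/mol, which counts as about the same, both in electronic energy in the gas phase.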